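`C=C(C)[C:5](=[CH2:1])[C:4](C)(N)[NH2:2]`

Read the starting material outward from C4: C4 is a saturated carbon carrying a methyl group and two amino groups, one of them N2, and its neighbour C5 carries an isopropenyl group and a double bond to the methylene end C1: `C=C(C)[C:5](=[CH2:1])[C:4](C)(N)[NH2:2]>>C=C(C)[C:5]1([NH2:2])[CH2:1][C:4]1(C)N`. The class of this step gathers steps that start from one molecule, drawn from two public data sets and recomputed alike, in each of which, as here, a carbon-carbon bond forms, a carbon-nitrogen bond forms, a carbon-nitrogen bond breaks and a carbon-carbon double bond becomes a single bond. For the class it counts which bonds change and which of them share an atom, nothing else in the molecule; no member has more than 10 non-hydrogen atoms. The starting material is an open-chain diene, with the C5-C1 double bond and the double bond of the isopropenyl group joined through C5. In this step N2 changes carbon: C4-N2 breaks and C5-N2 forms. C4-C1 forms as well, a new bond from C4 to the methylene end. C5-C1 drops to a single bond. At the saddle point the reacting atoms C1, C5, N2 and C4 form a ring of four atoms. The product `C=C(C)[C:5]1([NH2:2])[CH2:1][C:4]1(C)N` is a cyclopropane: C1, C4 and C5 make up a ring of three carbons, in which C5 bears N2 and the isopropenyl group, C4 bears the methyl group and the remaining amino group, and C1 is the ring methylene. The geometries come from B3LYP-D3(BJ)/def2-SVP; the barriers, electronic energies in the gas phase, count from the minimum at the reactant end of the path. +3.3 kcal/mol: by so much this step's barrier moves from B3LYP-D3(BJ)/def2-SVP, 71.4 kcal/mol, to ωB97M-V/def2-TZVP, 74.7 kcal/mol. Eight of ten of the 182 steps of its class computed alike show a move between -3.8 kcal/mol and +2.4 kcal/mol, with a median of -1.7 kcal/mol: this step lies over the upper end of that span. The class moves by -1.7 kcal/mol in the median, by less than its allowance; on a single step the median may help or not; for a next step computed alike expect the barrier at ωB97M-V/def2-TZVP within 4.1 kcal/mol of its barrier at B3LYP-D3(BJ)/def2-SVP plus the class's median: of the steps counted, eight of ten or more bear that out. Taken as it is, this step's barrier at B3LYP-D3(BJ)/def2-SVP misses the one at ωB97M-V/def2-TZVP by 3.3 kcal/mol; with the median added it reads 69.7 kcal/mol and misses by 5.0 kcal/mol: outside the allowance; on this step the median added makes the miss larger, not smaller. This step is itself among the 182 steps counted.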